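The reactant side holds a five-membered carbocyclic diene that bears one chlorine on a ring double bond, and trifluoroacetaldehyde, an aldehyde whose carbonyl group carries a trifluoromethyl group: `Cl[C:5]1=[CH:9]C[CH:6]=[CH:3]1.FC(F)(F)[CH:7]=[O:4]>>FC(F)(F)[C@H:7]1[C@@H:6]2C[C@@H:9]([C:5](Cl)=[CH:3]2)[O:4]1`. In the drawn product C6-C7 forms and C9-O4 forms, which gives an oxygen-bridged bicycle. The reacting atoms make a ring of six atoms at the endo transition state, and at the reactant end of the path the two partners lie side by side in one complex.

Atom by atom, the IAO charge, at B3LYP-D3(BJ)/def2-SVP, in e at the reactant end of the path, then at the transition state, then at the product end: C6 -0.14, -0.13, -0.12; C3 -0.16, -0.10, -0.16; C5 -0.02, -0.02, -0.04; C9 -0.15, -0.01, 0.08; C7 0.22, 0.10, 0.04; O4 -0.33, -0.45, -0.40. O4 is the carbonyl oxygen of the aldehyde and C7 the carbonyl carbon beside the trifluoromethyl group; in the calculation, on the way to the transition state O4 and C7 have become more negative by 0.12 e and 0.12 e: the two largest such shifts among the labelled atoms. C9 is the diene terminus next to the chlorine-bearing carbon C5, with the ring methylene group on its other side; among the labelled atoms C9 has become more positive by 0.14 e on the way to the transition state, more than any other.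

Again reactant end, transition state, product end of the path: the Wiberg orders (IAO basis, at B3LYP-D3(BJ)/def2-SVP) of the bonds that change: C6-C7 0.02, 0.50, 0.95; C9-O4 0.01, 0.30, 0.91; C3-C5 1.11, 1.40, 1.82; C6-C3 1.78, 1.34, 1.01; C5-C9 1.74, 1.41, 0.98; C7-O4 1.95, 1.44, 0.97. C6 is the other diene terminus, joined to the ring methylene group and to C3, and it meets the aldehyde carbon, whereas C9 meets the oxygen; the computed orders show that at the transition state C6-C7, which forms, has gone through 51% of its change in bond order, the most among the bonds that form or break, and C9-O4, which forms, through 32%, the least. C6-C7 makes up 71% of the stretching of the two forming bonds in the transition state's imaginary mode (469i cm-1): the largest share. Added up over the changing bonds that end at one atom, the Wiberg orders at the reactant end of the path, at the transition state and at the product end come to: O4 (C9-O4 and C7-O4): 1.96, 1.74, 1.88, lowest at the transition state; C7 (C6-C7 and C7-O4): 1.97, 1.94, 1.92, the same within 0.10 at all three; C9 (C9-O4 and C5-C9): 1.75, 1.71, 1.89, at the transition state neither lowest nor highest by as much as 0.10. For this addition of the aldehyde carbonyl group across the chlorinated diene the calculation gives a barrier of 12.4 kcal/mol in electronic energy above the separated molecules at ωB97M-V/def2-TZVP//B3LYP-D3(BJ)/def2-SVP in the gas phase.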